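Student: What stands on each side of this step, `COC(=O)[N-:7]/[N+:3](C)=[N:9]/C.N#CC[CH:8]=[CH2:1]>>COC(=O)[N:7]1[N:3](C)[N:9](C)[CH2:1][C@H:8]1CC#N`, and which atoms end up joined?

Tutor: Start with the groups on the reacting atoms. The left side holds the azimine `COC(=O)[N-:7]/[N+:3](C)=[N:9]/C` and the alkene `N#CC[CH:8]=[CH2:1]`. In the azimine the nitrogens run in a chain, N7, N3, N9: N7 bears a methoxycarbonyl group and a negative formal charge, N3 bears a methyl group and a positive formal charge, and N9 bears a methyl group. In the alkene, C1 is a terminal methylene end, and C8 bears one hydrogen and a cyanomethyl group. The right side holds a single molecule, `COC(=O)[N:7]1[N:3](C)[N:9](C)[CH2:1][C@H:8]1CC#N`.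

The step drawn here, read from left to right, is a 1,3-dipolar cycloaddition of an azimine to an alkene.

Two bonds are new on the product side. N9-C1 forms between one end of the nitrogen chain and the methylene end, and N7-C8 forms between the other end of the chain and the substituted alkene carbon. N9-N3, drawn double on the left, drops to a single bond. C1-C8, also drawn double on the left, drops to a single bond. The product is a five-membered ring of three nitrogens and two carbons. The formal charges on N7 and N3 are gone on the right, and C8 is drawn there as a stereocentre.

A reaction energy is the difference between the separate, relaxed molecules of the two sides; both levels are run on one set of geometries, from B3LYP-D3(BJ)/def2-SVP; the energies are electronic, in the gas phase. From M06-2X/def2-TZVP to ωB97M-V/def2-TZVP this step's reaction energy goes from -46.6 kcal/mol to -48.4 kcal/mol; the shift is -1.8 kcal/mol. For this class (232 counted steps), the shift has its median at -2.1 kcal/mol; -2.6 kcal/mol to -1.2 kcal/mol holds eight of ten; this step is among those counted and lies inside that span. For a further step in this class, the class's rule gives that step's reaction energy at ωB97M-V/def2-TZVP as the one at M06-2X/def2-TZVP less 2.1 kcal/mol, allowing 0.9 kcal/mol, as far as that span reaches from the median; the margin tells how well the one level can stand in for the other in this class, not how accurate either is. For this step the rule yields -46.6 kcal/mol less 2.1 kcal/mol, that is -48.7 kcal/mol; at ωB97M-V/def2-TZVP the calculation gives -48.4 kcal/mol; the difference, 0.3 kcal/mol, is inside the margin.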